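`C[CH2:1]O[C@H:2](C)[O:9]N`

Four atoms make up the ring in which the bonds change at the saddle point: C1, C2, O9 and H1. The starting molecule is `C[CH2:1]O[C@H:2](C)[O:9]N`. In it C1 carries H1 and a methyl group, C2 carries O9 and a methyl group, and an ether oxygen links C1 to C2. O9 also bears the amino group.

What has to happen to these atoms? C1-H1 breaks and C2-O9 breaks. C2-C1 forms and O9-H1 forms. C1 and C2 are already joined through the ether oxygen, so the new carbon-carbon bond closes a three-membered ring, `C[C@H]1O[C@@H]1C`. The departing oxygen takes the hydrogen along and leaves as `NO`. All four changes belong to the same step.

At which level were the structures found, and how are the energies counted? For this text, what follows is electronic energy at B3LYP-D3(BJ)/def2-SVP in the gas phase wherever nothing else is named, with each barrier counted from the minimum at the reactant end of the path. Every other level named below is a single point on those optimised structures.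

What does the barrier do when the level is changed? The dispersion-free relative of the geometry's own level comes next by name. In the computed energies, set against B3LYP-D3(BJ)/def2-SVP, B3LYP/def2-SVP//B3LYP-D3(BJ)/def2-SVP moves the barrier, counted from the minimum at the reactant end of the path, by 0.6 kcal/mol, which counts as about the same, both in electronic energy in the gas phase.

And the remaining level, which differs in both parts of its name? Here, set against B3LYP-D3(BJ)/def2-SVP, ωB97M-V/def2-TZVP//B3LYP-D3(BJ)/def2-SVP raises the barrier, counted from the minimum at the reactant end of the path, by 5.1 kcal/mol, both in electronic energy in the gas phase.

How high is the barrier itself in each case? Taken in the same order of levels, with the saddle point and the minima on both sides kept as optimised at B3LYP-D3(BJ)/def2-SVP, the barrier in electronic energy above the minimum at the reactant end of the path in the gas phase comes to 89.0 kcal/mol at B3LYP-D3(BJ)/def2-SVP, 89.6 kcal/mol at B3LYP/def2-SVP and 94.1 kcal/mol at ωB97M-V/def2-TZVP.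

Where does the product pair lie relative to the starting molecule? The calculation gives a reaction energy in electronic energy between the minima at the two ends of the path at B3LYP-D3(BJ)/def2-SVP in the gas phase that comes to 24.0 kcal/mol. On the same structures there is a reaction energy in electronic energy between the minima at the two ends of the path at B3LYP/def2-SVP//B3LYP-D3(BJ)/def2-SVP in the gas phase that comes to 23.9 kcal/mol. The third value is a reaction energy in electronic energy between the minima at the two ends of the path at ωB97M-V/def2-TZVP//B3LYP-D3(BJ)/def2-SVP in the gas phase that comes to 20.3 kcal/mol.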